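Which bonds have to be made and broken in `C[N+:6](C)([O-:3])[CH2:1][CH:5]1CCCC1>>C[N:6](C)[OH:3].C1CC[C:5](=[CH2:1])C1`?

As drawn, from left to right, this step is a Cope elimination.

H5-O3 forms, while H5-C5 and C1-N6 break: two bonds break and one forms. H5 passes from C5 to O3, and C5-C1 rises to a double bond. The reactant `C[N+:6](C)([O-:3])[CH2:1][CH:5]1CCCC1` is an amine oxide. N6 carries a formal positive charge and O3, its oxygen, a formal negative charge. N6 also holds two methyl groups and the methylene carbon C1. C1 links N6 to C5, which is a member of a saturated ring of five carbons and carries H5 as its one hydrogen. O3 and H5 thus belong to the same molecule, and the step has one reactant and two products. The first product, `C[N:6](C)[OH:3]`, is a hydroxylamine in which N6 is neutral and O3 carries the former H5. The second, `[CH2:1]=[C:5]1CCCC1`, is a hydrocarbon with no charge, in which C1 is a methylene end outside the ring, doubly bonded to the ring atom C5.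

Every structure stays as optimised in the gas phase; a solvent model changes the energy alone; each barrier stands above the reactant at its lowest located minimum; one level serves throughout, B3LYP-D3(BJ)/def2-SVP, and the energies are electronic. From a conductor-like polarizable continuum model of acetonitrile to the SMD (solvation model based on density) continuum model of acetonitrile this step's barrier goes from 25.1 kcal/mol to 23.7 kcal/mol, a shift of -1.4 kcal/mol with the change of model. Looking at all 64 counted steps of this class, the shift of the barrier has -1.2 kcal/mol as its median and -1.6 kcal/mol to -0.8 kcal/mol as the span of eight in ten; this step, itself counted, lies within that span. If a further step of this class is in question, take 1.2 kcal/mol off its barrier in the conductor-like model of acetonitrile to estimate the one in the SMD model of acetonitrile; the margin on that is 0.4 kcal/mol, the span's greatest distance from the median; what the margin covers is the shift's spread among the counted steps, not a model's error. Worked through for this step, 25.1 kcal/mol less 1.2 kcal/mol equals 23.9 kcal/mol, and the calculation in the SMD model of acetonitrile has 23.7 kcal/mol, and that leaves 0.2 kcal/mol, inside the margin; without the 1.2 kcal/mol of the rule the gap is 1.4 kcal/mol. On the same geometries the more reliable ωB97M-V/def2-TZVP puts this step's gas-phase barrier 9.4 kcal/mol higher than B3LYP-D3(BJ)/def2-SVP does.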